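What happens, bond by bond, when this alpha-oxoketene meets this alkyne, and how high is the barrier?

Let us begin with the drawing: `CC(C)[C:8](=[O:3])[CH:7]=[C:9]=[O:6].CO[C:5]#[CH:4]>>CO[c:5]1[o:3][c:8](C(C)C)[cH:7][c:9](=[O:6])[cH:4]1`. C8 carries the isopropyl group and the carbonyl oxygen O3. Its neighbour C7 bears a hydrogen and links C8 to the ketene carbon C9, which is double-bonded to O6. On the other partner, C5 carries the methoxy group, and C4 at the other end of the triple bond carries a hydrogen.

The step drawn here, read from left to right, is a [4+2] cycloaddition of an alpha-oxoketene with an alkyne to a 4H-pyran-4-one.

Two bonds must form, O3-C5 and C9-C4. The ring in the drawn product has six members.

Now for what one might foresee from the structures alone. The forecaster reasoned that C9 would be strongly electrophilic at the meeting of two cumulated double bonds. It argued that the acyl group on C7 would activate C9 further. The forecaster reasoned that the methoxy group on C5 would donate electron density onto C4. The forecaster concluded that C4 should attack C9 and that O3-C5 should close only afterwards. The forecaster reasoned that negative charge would then flow over C7 and C8 onto O3 and that positive charge would collect on C5. That sequence should give a path in two stages. The transition state should lie central between the complex and the ring. The forecaster judged that such an electrophilic cumulene and such an electron-rich alkyne should meet over a low barrier.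

Let us turn to the calculation. Two conventions come in here: energies are given in electronic energy at B3LYP-D3(BJ)/def2-SVP in the gas phase, unless something else is named, and a barrier is counted from the complex of the two partners, and by bond order is meant the Wiberg bond order in the IAO basis, by charge the IAO charge.

Where does the transition state lie?

The transition state comes at 19% of the stretch of the path in which the bonds change. Now watch C9-C4 and O3-C5. 19% into the stretch of the path in which the bonds change, the electronic energy at B3LYP-D3(BJ)/def2-SVP in the gas phase stands at 11.7 kcal/mol above the complex of the two partners; O3-C5 is 2.63 Å long (bond order 0.03), C9-C4 is 2.10 Å long (0.31). On where the transition state stands, the blind forecast that the transition state would be central does not hold: the two forming bonds have made 15% of their change in bond order at the transition state, on average: by that measure (under 40% early, over 60% late) it is early; where it lies on the way, in per cent of the stretch, is another measure.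

The climb itself comes out as a barrier of 16.9 kcal/mol in electronic energy above the complex of the two partners at ωB97M-V/def2-TZVP//B3LYP-D3(BJ)/def2-SVP in the gas phase. Beside it stands a barrier of 11.7 kcal/mol in electronic energy above the complex of the two partners at B3LYP-D3(BJ)/def2-SVP in the gas phase. The blind forecast of 10.0 kcal/mol for the barrier in electronic energy above the complex of the two partners at B3LYP-D3(BJ)/def2-SVP in the gas phase lies 1.7 kcal/mol under the calculated value and counts as a hit.

Do the two new bonds change together or one after the other?

The blind forecast that C9-C4 would change before O3-C5 along the path holds: along the path C9-C4 changes before O3-C5. C9-C4 is half changed at 31% of the stretch of the path in which the bonds change, and O3-C5 is half changed at 70% of that stretch. The shape of the path comes next: the blind forecast that the path would run in two stages does not hold: the path runs in one stage.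

Stay with O3 and C5 on the way onward. 75% into the stretch of the path in which the bonds change, the electronic energy at B3LYP-D3(BJ)/def2-SVP in the gas phase stands at 15.9 kcal/mol below the complex of the two partners; O3-C5 is 1.88 Å long (bond order 0.61), C9-C4 is 1.51 Å long (0.98).

At 75% of that stretch the path is not yet at its end: the energy there lies 51.1 kcal/mol above the minimum at the product end of the path. The calculation finds a reaction energy of -67.0 kcal/mol in electronic energy between the minima at the two ends of the path at B3LYP-D3(BJ)/def2-SVP in the gas phase.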